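`C[CH:5]=[CH2:10].COc1ccc([C:1](=[O:3])[O:2][OH:7])cc1`

A methyl group sits on C5 of the alkene `[CH2:10]=[CH:5]C`, and C10 at the other end of the double bond is a methylene end. In the peracid `COc1ccc([C:1](=[O:3])[O:2][OH:7])cc1`, C1 carries a benzene ring with a methoxy group. C1 bears O3 by a double bond and O2 by a single bond, O2 is joined to O7, and O7 holds H7. The reaction as drawn is `C[CH:5]=[CH2:10].COc1ccc([C:1](=[O:3])[O:2][OH:7])cc1>>C[C@H:5]1[CH2:10][O:7]1.COc1ccc([C:1]([OH:3])=[O:2])cc1`.

As drawn, from left to right, this step is an epoxidation of an alkene by a peracid (the Prilezhaev reaction).

Comparing the two sides, C10-O7, C5-O7 and H7-O3 form, while O7-H7 and O7-O2 break. C10-C5 drops to a single bond, C1-O3 drops to a single bond, and O2-C1 rises to a double bond.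

From these structures one would expect the path to run as one continuous stage, with all five bond changes in a single transition state. The forecaster reasoned that O2 would take up the developing negative charge as O3 took the proton. The forecaster judged that the methyl group on C5 should help the attack by O7 and that the methoxy group on the ring should hinder it slightly. The forecaster inferred a height for the barrier from these two groups. The forecaster pictured O7 pushed toward the alkene while its bond to O2 lengthened, and it expected C10-O7 and O7-O2 to change together. A weak peroxide bond and a carbon-carbon pi bond would be traded for two strong carbon-oxygen bonds, and one carbonyl for another, so the forecaster expected an early transition state.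

In what follows, energies are given in electronic energy at B3LYP-D3(BJ)/def2-SVP in the gas phase and a barrier is counted from the complex of the two partners, unless something else is named. For the bonds, bond orders are Wiberg bond orders in the IAO basis.

The atom to watch is O7. Once 4% of the stretch of the path in which the bonds change lies behind, the electronic energy at B3LYP-D3(BJ)/def2-SVP in the gas phase has come to 8.9 kcal/mol above the complex of the two partners; C10-O7 measures 2.42 Å (bond order 0.06), C5-O7 measures 2.44 Å (0.05), H7-O3 measures 1.70 Å (0.11), O7-H7 measures 0.99 Å (0.74), O7-O2 measures 1.49 Å (0.91).

Where does the transition state lie? 43% of the stretch of the path in which the bonds change lies before the transition state. The calculation gives a barrier of 27.0 kcal/mol above the complex of the two partners, in electronic energy at ωB97M-V/def2-TZVP//B3LYP-D3(BJ)/def2-SVP in the gas phase. It also gives a barrier of 18.7 kcal/mol above the complex of the two partners, in electronic energy at B3LYP-D3(BJ)/def2-SVP in the gas phase. The blind forecast of 15.0 kcal/mol for the barrier in electronic energy above the complex of the two partners at B3LYP-D3(BJ)/def2-SVP in the gas phase proved 3.7 kcal/mol too low.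

On how advanced the bonds are there, the blind forecast that the transition state would be early holds: at the transition state the several forming and breaking bonds stand, on average, at 29% of their change in bond order; under 40% counts as early and over 60% as late, so it is early; the per cent of the stretch measures something else, the place on the way. At the oxygen, C10-O7 and C5-O7 are about equally far along at the transition state, and O7-O2 is further along than O7-H7 at the transition state.

Now look at O7-O2 and H7-O3. Once 77% of the stretch of the path in which the bonds change lies behind, the electronic energy at B3LYP-D3(BJ)/def2-SVP in the gas phase has come to 5.5 kcal/mol above the complex of the two partners; C10-O7 measures 1.73 Å (bond order 0.72), C5-O7 measures 1.79 Å (0.64), H7-O3 measures 1.42 Å (0.33), O7-H7 measures 1.14 Å (0.53), O7-O2 measures 2.12 Å (0.14). The point at 77% of that stretch is not the path's end: its energy stands 64.1 kcal/mol above the minimum at the product end of the path. The step has a reaction energy of -58.6 kcal/mol between the minima at the two ends of the path, in electronic energy at B3LYP-D3(BJ)/def2-SVP in the gas phase.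

Do the bonds change together or one after the other? Along the path O7-O2 changes before O7-H7, and along the path C10-O7 changes before O7-H7. For C10-O7 and O7-O2, the blind forecast that the two bonds would change together along the path is one that the numbers lean against: the bond orders late in the stretch put O7-O2 ahead, though not by enough on every measure for a firm call.

The forecast that the path would run in one stage holds: along the path the bonds change in one stage.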